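Groups first. In `OC[c:10]1[n:6][n:5][cH:4][n:7][n:8]1`, a six-membered ring of four nitrogens and two carbons, C10 carries a hydroxymethyl group and C4 carries a hydrogen. In `C[C:9]#[CH:1]`, which is propyne, the alkyne carbon C9 carries a methyl group and the terminal alkyne carbon C1 carries a hydrogen. The product side is one molecule, `C[C:9]1=[CH:1][C@:10]2(CO)[N:6]=[N:5][C@H:4]1[N:7]=[N:8]2`. As drawn, from left to right, this step is a Diels-Alder reaction of an azine with an alkyne.

Two bonds are new on the product side: C10-C1 and C4-C9. C10 and C4 stand opposite each other in the azine ring. The hydrogen-bearing ring carbon C4 bonds to the methyl-bearing alkyne carbon C9, and the hydroxymethyl-bearing ring carbon C10 bonds to the hydrogen-bearing alkyne carbon C1. No bond is drawn as breaking outright. C1-C9, a triple bond in propyne, is a double bond in the product. In the former azine ring, C10-N6, N5-C4, N7-C4 and C10-N8 drop to single bonds, while N6-N5 and N8-N7 rise to double bonds. C10 and C4 become bridgeheads, joined by three two-atom bridges: C1-C9, N6-N5 and N8-N7. Any two of these bridges make a six-membered ring with C10 and C4. Both bridgeheads are drawn with a defined configuration in the product.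

A single level serves throughout, B3LYP-D3(BJ)/def2-SVP in the gas phase, for geometries and harmonic frequencies too; a reaction energy here is the product side's energy less the reactant side's, taken between the separate, relaxed molecules of the two sides; the class is one in which two molecules become one. For this step the calculation gives a reaction energy of -40.5 kcal/mol in electronic energy and of -36.6 kcal/mol with zero-point energy: its correction is +3.9 kcal/mol. The correction is a change in zero-point energy, the energy that every vibration keeps even at absolute zero: two molecules end as one, so free motion has turned into further vibrations, and the product side holds more zero-point energy. Leaving the class aside and counting all 30,156 computed steps in which two molecules become one, none larger than 28 non-hydrogen atoms, the middle one of the corrections is +4.5 kcal/mol; four in five stay between +3.4 kcal/mol and +5.6 kcal/mol; so the rule by the count of molecules reads, for a step of no known class: its electronic reaction energy plus 4.5 kcal/mol, with 1.1 kcal/mol as the margin. That margin comes from the classes counted, most of them cycloadditions, and holds less often outside them. Counting this class alone, 182 steps give a median correction of +3.5 kcal/mol, four in five between +3.0 kcal/mol and +3.9 kcal/mol; the step told here stands at the upper end of that range. With the class known, add 3.5 kcal/mol to a further step's electronic reaction energy to get the one with zero-point energy, with a margin of 0.5 kcal/mol, that range's farthest reach from its median, which covers at least four in five of the counted steps; it is the correction's spread that the margin measures: how accurate the reaction energy is at this level is another matter. For this step the count of molecules alone leads to -36.0 kcal/mol, the calculation to -36.6 kcal/mol: a gap of 0.6 kcal/mol, inside the count's margin of 1.1 kcal/mol. The class's rule, worked likewise: -40.5 kcal/mol plus 3.5 kcal/mol gives -37.0 kcal/mol, and that lies 0.4 kcal/mol from the computed -36.6 kcal/mol, inside the class's margin of 0.5 kcal/mol; on this step the class's rule is the closer of the two.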